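Look at the two molecules as drawn before you think about any energy. The diene `[CH2:9]=[CH:1][C:7](=[CH2:3])C(F)(F)F` carries a trifluoromethyl group on its inner carbon C7, while C1, C9 and C3 bear only hydrogens. In the alkene `[CH2:5]=[CH:8]C(=O)OCC#N` the ester group sits on C8, its alcohol part ends in a cyano group, and C5 is a plain methylene end. What has to happen? C9-C5 forms and C3-C8 forms, and the product `N#CCOC(=O)[C@@H:8]1[CH2:5][CH2:9][CH:1]=[C:7](C(F)(F)F)[CH2:3]1` is a cyclohexene with its double bond between C7 and C1. At the transition state the reacting atoms form a ring of six atoms, endo, with the diene s-cis.

How high would you put the climb from the drawings alone? The forecaster reasoned that the ester group should help the alkene. It thought that the trifluoromethyl group pulls electron density out of the diene, so the barrier should go up somewhat. The remote cyano group was expected to help slightly. For the reaction energy the forecaster argued that two pi bonds are traded for two sigma bonds in an unstrained ring, which should be strongly favourable, and it thought that the substituents would trim this somewhat.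

Now the convention, said once: what follows is electronic energy at ωB97M-V/def2-TZVP on geometries from B3LYP-D3(BJ)/def2-SVP in the gas phase wherever nothing else is named, with each barrier counted from the separated molecules. For this saddle point the calculation finds a barrier of 13.5 kcal/mol in electronic energy above the separated molecules at ωB97M-V/def2-TZVP//B3LYP-D3(BJ)/def2-SVP in the gas phase. On the climb, the blind forecast of 21.0 kcal/mol for the barrier in electronic energy above the separated molecules at ωB97M-V/def2-TZVP//B3LYP-D3(BJ)/def2-SVP in the gas phase was 7.5 kcal/mol too high. The step ends with a reaction energy of -50.6 kcal/mol in electronic energy between the separate, relaxed molecules of the two sides at ωB97M-V/def2-TZVP//B3LYP-D3(BJ)/def2-SVP in the gas phase. The blind forecast of -38.0 kcal/mol for the reaction energy in electronic energy between the separate, relaxed molecules of the two sides at ωB97M-V/def2-TZVP//B3LYP-D3(BJ)/def2-SVP in the gas phase was 12.6 kcal/mol too high.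

Is that the only number you may call the barrier? Change the kind of energy and see. With zero-point energy included you get a barrier of 15.3 kcal/mol in electronic energy with zero-point energy above the separated molecules at ωB97M-V/def2-TZVP//B3LYP-D3(BJ)/def2-SVP in the gas phase. The enthalpy version is a barrier of 14.5 kcal/mol in enthalpy above the separated molecules at ωB97M-V/def2-TZVP//B3LYP-D3(BJ)/def2-SVP in the gas phase. Next comes a barrier of 29.0 kcal/mol in free energy (harmonic, 1 atm) above the separated molecules at ωB97M-V/def2-TZVP//B3LYP-D3(BJ)/def2-SVP in the gas phase. Treat the low modes differently and you read a barrier of 29.9 kcal/mol in free energy (low modes after Grimme, 1 atm) above the separated molecules at ωB97M-V/def2-TZVP//B3LYP-D3(BJ)/def2-SVP in the gas phase. The standard state of a free energy for dissolved species is a fixed reference concentration of one mole per litre in place of a reference pressure. With that state the harmonic value is a barrier of 27.1 kcal/mol in free energy (harmonic, 1 M) above the separated molecules at ωB97M-V/def2-TZVP//B3LYP-D3(BJ)/def2-SVP in the gas phase.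

From where do you count? The two partners can also form a complex, and from it the same saddle point shows a barrier of 17.5 kcal/mol in electronic energy above the complex of the two partners at ωB97M-V/def2-TZVP//B3LYP-D3(BJ)/def2-SVP in the gas phase.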